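`N#C[C:1]#[N+:9][O-:3].CO/[CH:6]=[CH:2]\C>>CO[C@H:6]1[O:3][N:9]=[C:1](C#N)[C@H:2]1C`

`N#C[C:1]#[N+:9][O-:3].C/[CH:2]=[CH:6]\C#N>>C[C@@H:2]1[C:1](C#N)=[N:9][O:3][C@@H:6]1C#N`

The two reactions drawn here belong to one class: read from left to right, each is a 1,3-dipolar cycloaddition of a nitrile oxide to an alkene.

The single change between the two structures lies on C6 of the alkene: the methoxy member carries a methoxy group there, attached through its oxygen, and the cyano member carries a cyano group, attached through its carbon. Everything else in the two reactants is common to both members. The nitrile oxide is the same molecule in each, a chain of C1, N9 and O3 with a cyano group on C1, a formal positive charge on N9 and a formal negative charge on O3. In each alkene, C2 and C6 are joined by a double bond, and C2 bears a methyl group. Two bonds form: C1-C2 and O3-C6. No bond is drawn as broken. The C2-C6 double bond drops to a single bond, and the C1-N9 triple bond drops to a double bond. The changed group sits directly on a reacting atom: C6 gains the bond to O3. Each product is an isoxazoline, a five-membered ring of C1, N9, O3, C6 and C2 with no formal charges; it keeps the cyano group on C1, the methyl group on C2 and, on C6, the methoxy group or the cyano group of its member.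

Both members' barriers are counted from the separated molecules; gaps of 1.0 kcal/mol or less are left uncalled; one set of geometries, from B3LYP-D3(BJ)/def2-SVP, serves both levels; the numbers compared are electronic energies in the gas phase. The methoxy member comes to a barrier of 4.2 kcal/mol at B3LYP-D3(BJ)/def2-SVP, the cyano member to one of 11.8 kcal/mol; between the two lies a gap of 7.6 kcal/mol, the methoxy member being the lower. The barriers at B3LYP-D3(BJ)/def2-TZVP are 5.8 kcal/mol for the methoxy member and 13.7 kcal/mol for the cyano member; between the two lies a gap of 7.9 kcal/mol, the methoxy member being the lower. Between B3LYP-D3(BJ)/def2-SVP and B3LYP-D3(BJ)/def2-TZVP the two barriers move by +1.6 kcal/mol (the methoxy member) and +1.9 kcal/mol (the cyano member); with its sign, as the cyano member's barrier less the methoxy member's, the gap reads +7.6 kcal/mol and then +7.9 kcal/mol: a move of 0.3 kcal/mol. Over 781 counted pairs, made of 884 reactions of this class, barriers move by 2.8 kcal/mol in the median, gaps by 0.3 kcal/mol, each taken without its sign; in eight of ten pairs the gap moves by 0.7 kcal/mol at most; the order that is called at B3LYP-D3(BJ)/def2-SVP, in 445 pairs, stands at B3LYP-D3(BJ)/def2-TZVP in 378, is turned round in none and is too close to call in 67; this pair is among those counted. With a further pair of the class in view, carry the gap over from B3LYP-D3(BJ)/def2-SVP to B3LYP-D3(BJ)/def2-TZVP unchanged and allow 0.7 kcal/mol, which covers eight cases of ten; a single barrier is another matter: its median move, 2.8 kcal/mol, is at least twice the gap's, 0.3 kcal/mol; none of these numbers says how accurate either level is. This pair's gap moves by 0.3 kcal/mol, within the allowance of 0.7 kcal/mol; the pair's order holds: the methoxy member has the lower barrier at B3LYP-D3(BJ)/def2-SVP and at B3LYP-D3(BJ)/def2-TZVP.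

How often such an estimate holds was counted on some computed cases of the class; for further cases it may hold less often.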